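`C[CH:6]=[C:4]=O.C1COC([CH:3]=[O:2])O1>>C[C@H:6]1[C:4](=O)[O:2][C@@H:3]1C1OCCO1`

`C[CH:6]=[C:4]=O.Fc1cc(F)cc([CH:3]=[O:2])c1>>C[C@H:6]1[C:4](=O)[O:2][C@@H:3]1c1cc(F)cc(F)c1`

As drawn, from left to right, either reaction is a [2+2] cycloaddition of a ketene with a carbonyl compound to a beta-lactone.

The 1,3-dioxolan-2-yl member and the 3,5-difluorophenyl member share one partner, the ketene `C[CH:6]=[C:4]=O`. Its C6 carries a methyl group and a hydrogen and is double-bonded to C4, which also bears a doubly bonded oxygen. The other partner in each member is an aldehyde, with O2 double-bonded to C3 and a hydrogen on C3. Two bonds form in each reaction: C6-C3 and C4-O2. No bond is drawn as breaking outright: C6-C4 drops to a single bond, and C3-O2 drops to a single bond. The one group that is changed stands directly on C3, an atom that gains a bond in the reaction. In the 1,3-dioxolan-2-yl member, that group is a saturated ring of five atoms, three carbons and two oxygens. It is joined to C3 through the carbon between the two oxygens. In the 3,5-difluorophenyl member, a benzene ring is joined directly to C3, and each of its two fluorine-bearing carbons is separated from the attachment carbon by one ring carbon. The products are two beta-lactones whose ring runs C6, C4, O2, C3, with the methyl group on C6, a carbonyl group at C4 and the changed group on C3.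

Electronic energy and the gas phase apply to every barrier here; for either member a barrier is the height above the separated molecules; no lower barrier is named where the two lie within 1.0 kcal/mol; both levels use one set of geometries, optimised at B3LYP-D3(BJ)/def2-SVP.

For the 1,3-dioxolan-2-yl member the barrier at B3LYP-D3(BJ)/def2-SVP is 14.8 kcal/mol, for the 3,5-difluorophenyl member it is 16.1 kcal/mol; between the two lies a gap of 1.3 kcal/mol, the 1,3-dioxolan-2-yl member being the lower.

At ωB97M-V/def2-TZVP, the 1,3-dioxolan-2-yl member has a barrier of 18.6 kcal/mol and the 3,5-difluorophenyl member one of 22.7 kcal/mol, a gap of 4.1 kcal/mol with the 1,3-dioxolan-2-yl member as the lower.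

The 1,3-dioxolan-2-yl member's barrier moves by +3.8 kcal/mol from B3LYP-D3(BJ)/def2-SVP to ωB97M-V/def2-TZVP, the 3,5-difluorophenyl member's by +6.6 kcal/mol; taken as the 3,5-difluorophenyl member's barrier less the 1,3-dioxolan-2-yl member's, the gap is +1.3 kcal/mol at B3LYP-D3(BJ)/def2-SVP and +4.1 kcal/mol at ωB97M-V/def2-TZVP, a move of 2.8 kcal/mol.

For the 461 pairs counted in this class, which 357 reactions make up, by size, the median move is 4.7 kcal/mol for a barrier and 0.7 kcal/mol for a gap, and eight gaps of ten move by 1.5 kcal/mol or less; among the 338 pairs with a called gap at B3LYP-D3(BJ)/def2-SVP the order is the same at ωB97M-V/def2-TZVP for 306, the other way round for 4 and too close to call for 28; this pair is among those counted.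

Where a further pair of the class comes in, take the gap at B3LYP-D3(BJ)/def2-SVP as the estimate of the gap at ωB97M-V/def2-TZVP, usually to within 1.5 kcal/mol; against a gap's 0.7 kcal/mol, a barrier's own median move is 4.7 kcal/mol: twice as much or more; the 1.5 kcal/mol comes from the spread of the gaps' moves and says nothing of the error of either level.

Here the gap moves by 2.8 kcal/mol, which is beyond the allowance of 1.5 kcal/mol; the order of the two holds, with the 1,3-dioxolan-2-yl member the lower at B3LYP-D3(BJ)/def2-SVP as at ωB97M-V/def2-TZVP.

How often such an estimate holds was counted on some computed cases of the class; for further cases it may hold less often.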